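Look at the drawing with me, and read off what stands on the reacting atoms: `F[B-:2](F)([CH2:1][CH:5]=[CH2:3])[N+:4](Cc1ccoc1)=[CH2:9]>>F[B:2](F)[N:4](Cc1ccoc1)[CH2:9][CH2:3][CH:5]=[CH2:1]`. What does boron carry? B2 bears two fluorines, the allyl chain through C1, and N4, and it has the formal negative charge. And the nitrogen? N4 has the formal positive charge; besides B2 it carries a methylene link to a furan ring and a double bond to C9, a methylene end. What about the allyl chain? C1 and C3 are both methylene carbons, C1 bonded to boron and C3 double-bonded to C5, and C5 bears one hydrogen between them. The step drawn here, read from left to right, is a transfer of the allyl group from boron to the imine carbon within the adduct of an allylborane with an imine, over a ring of six, giving an aminoborane.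

Which bonds change, then? C3-C9 forms, and C1-B2 breaks. C3-C5 drops to a single bond, C5-C1 rises to a double bond, and N4-C9 drops to a single bond. At the saddle point, the ring of the reacting atoms is made up of B2, C1, C5, C3, C9 and N4, six in all, in a boat. What do you find on the atoms of the product? B2 has three neighbours, two fluorines and N4, and neither B2 nor N4 carries a formal charge; C9 now links N4 to C3.

Both barriers start from the reactant at its lowest located minimum; B3LYP-D3(BJ)/def2-SVP is the level of geometries, harmonic frequencies and energies alike; the gas is ideal, 1 atm, 298.15 K; in this class one molecule passes through the saddle point. Zero-point energy, thermal enthalpy and entropy all change on the way up; the first two changes, and minus the temperature times the third, make the electronic barrier a free energy of activation. In free energy the barrier of this step reads 13.2 kcal/mol, in electronic energy 11.9 kcal/mol: they differ by the correction, +1.3 kcal/mol. By itself the entropy term is +1.9 kcal/mol: on one molecule's way to the saddle point, translation and nearly all rotation stay as they were. The median of the corrections over 192 counted steps of this class is +1.6 kcal/mol; between +1.0 kcal/mol and +2.4 kcal/mol lie four of five; the step told here lies inside that range. Add 1.6 kcal/mol to a further step's electronic barrier to estimate its barrier in free energy; of the class's counted steps at least four in five lay within the margin, 0.8 kcal/mol. Checked on this step itself: 13.5 kcal/mol from the rule, 13.2 kcal/mol from the calculation, a distance of 0.3 kcal/mol, inside the margin.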